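The groups at the reacting atoms can be read from the reaction as drawn, `C[N-:3][N+:7]#[C:5]C(F)(F)F.C[C@@H](C(F)(F)F)[CH:2]=[O:4]>>C[C@@H](C(F)(F)F)[C@@H:2]1[N:3](C)[N:7]=[C:5](C(F)(F)F)[O:4]1`. As drawn, from left to right, this step is a 1,3-dipolar cycloaddition of a nitrile imine to a carbonyl group.

The nitrile imine `C[N-:3][N+:7]#[C:5]C(F)(F)F` presents an open chain of three reacting atoms, N3, N7 and C5. N3 carries the formal negative charge and a methyl group. N7 carries the formal positive charge and no substituent; it stands between N3 and C5 and is joined to C5 by a triple bond. C5 bears a trifluoromethyl group. The two ends of the chain are therefore different as drawn: one is a nitrogen with a methyl group, the other a carbon with a trifluoromethyl group.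

The aldehyde `C[C@@H](C(F)(F)F)[CH:2]=[O:4]` contributes the double bond O4-C2. O4 is a terminal oxygen with no other substituent. C2 bears one hydrogen atom and is joined to a stereogenic carbon, which carries a methyl group, a trifluoromethyl group and a hydrogen atom of its own. Each molecule thus has a trifluoromethyl group: in the nitrile imine it stands on a reacting atom, C5, and in the aldehyde on the carbon next to the reacting atom C2.

Two bonds form. C5-O4 joins the carbon end of the chain to the aldehyde oxygen, and N3-C2 joins the methylated nitrogen to the aldehyde carbon. O4-C2 drops to a single bond, and C5-N7 drops to a double bond.

What is new in the product `C[C@@H](C(F)(F)F)[C@@H:2]1[N:3](C)[N:7]=[C:5](C(F)(F)F)[O:4]1` is a five-membered ring of C2, N3, N7, C5 and O4, which carries no formal charge. C2 now bears the hydrogen atom and the side chain as a drawn stereocentre, N3 its methyl group and C5 its trifluoromethyl group.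

B3LYP-D3(BJ)/def2-SVP for energies, geometries and harmonic frequencies alike, ideal gases at 298.15 K and 1 atm each; in this class two molecules meet at the saddle point, and barriers count from the separated molecules. A Gibbs free energy of activation adds to the electronic barrier the changes in zero-point energy, thermal enthalpy and, times minus the temperature, entropy. In electronic energy 2.0 kcal/mol, in free energy 17.8 kcal/mol: this reaction's correction comes to +15.8 kcal/mol. By itself the entropy term is +15.2 kcal/mol: two molecules that moved freely are one unit at the saddle point, and that motion is now vibration. 39 reactions counted for the class: a median correction of +13.7 kcal/mol, four in five between +12.8 kcal/mol and +14.8 kcal/mol; here it lies over that range. For a further reaction of the class: its electronic barrier plus 13.7 kcal/mol, margin 1.1 kcal/mol: enough in at least four of five counted reactions. 2.0 kcal/mol plus 13.7 kcal/mol makes 15.7 kcal/mol; computed: 17.8 kcal/mol; the gap, 2.1 kcal/mol, lies outside the margin.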